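Let us put the step on the board: `CC(=O)OCC[C:4][O:5]C.C[SiH3:2]>>CC(=O)OCC[C@@H:4]([O:5]C)[SiH2:2]C`. Start with what stands around the reacting atoms. C4 carries the methoxy oxygen O5 and a chain of two methylene groups that ends in the oxygen of an acetate ester. Si2 carries a methyl group and three hydrogens, and H2 is one of those three. Partner A is `C[O:5][C:4]CCOC(C)=O`, which bears C4 and O5, and partner B is `C[SiH3:2]`, which bears Si2 and H2. As drawn, from left to right, this step is an insertion of a singlet carbene into the Si-H bond of a hydrosilane.

Two bonds form, C4-Si2 and C4-H2, and one breaks, Si2-H2. That leaves us several open questions. How far has each of these three bonds come at the saddle point? Does the hydrogen travel with the silicon, or does the silicon reach the carbon on its own? Which partner gives electrons to the other? What does each partner pay to reach that shape, and how high is the climb?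

Take the geometry. The optimised saddle point, with a single imaginary frequency of 103i cm-1, has C4-Si2 at 2.27 Å and C4-H2 at 2.11 Å and Si2-H2 at 1.53 Å at the transition state. Which lengths frame those values at the two ends of the path? We have Si2-H2 at 1.49 Å at the reactant end of the path, C4-Si2 at 1.93 Å at the product end of the path and C4-H2 at 1.11 Å.

For progress we turn to bond orders, and bond orders are Wiberg bond orders in the IAO basis and charges are IAO charges, at B3LYP-D3(BJ)/def2-SVP. C4-Si2 stands at 41% of its change in bond order at the transition state, C4-H2 stands at 14% of its change in bond order, and Si2-H2 stands at 18% of its change in bond order. At the transition state, C4-H2 is less advanced than C4-Si2, and at the transition state, C4-Si2 is further along than Si2-H2. The three forming and breaking bonds have made 24% of their change in bond order on average at the transition state, and the transition state is early.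

Now the electrons. Partner A has given up 0.13 e of charge at the transition state, and partner B has taken up 0.13 e of charge at the transition state. Which orbital pairing lies closer in energy? The gap from the HOMO of partner B to the LUMO of partner A at B3LYP-D3(BJ)/def2-SVP, 8.0 eV, is larger than the gap from the HOMO of partner A to the LUMO of partner B at B3LYP-D3(BJ)/def2-SVP, 6.5 eV.

Now for the energies, where one convention applies: unless something else is named, barriers are counted from the complex of the two partners and given in electronic energy, in the gas phase, at ωB97M-V/def2-TZVP//B3LYP-D3(BJ)/def2-SVP. What does it cost to bend each partner into shape? The electronic distortion energy of partner B at B3LYP-D3(BJ)/def2-SVP in the gas phase, 8.5 kcal/mol, is larger than that of partner A, 1.2 kcal/mol. In return the partners have an electronic interaction energy of -13.7 kcal/mol between the two distorted partners at the transition state at B3LYP-D3(BJ)/def2-SVP in the gas phase.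

The climb itself comes out as a barrier that comes to 3.7 kcal/mol in electronic energy above the complex of the two partners at ωB97M-V/def2-TZVP//B3LYP-D3(BJ)/def2-SVP in the gas phase. The step ends with a -57.9 kcal/mol reaction energy in electronic energy between the minima at the two ends of the path at ωB97M-V/def2-TZVP//B3LYP-D3(BJ)/def2-SVP in the gas phase.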